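What could the forecaster see? Only the drawn structures, the list of bonds that change, and the question. No energy, no length, no bond order from any calculation. I put myself in the same seat and begin from the drawing.

The reactant is `Clc1ccccc1[C:2]([O:8][CH2:3][CH:7]=[CH2:6])=[CH2:5]`. The product is `Clc1ccccc1[C:2](=[O:8])[CH2:5][CH2:6][CH:7]=[CH2:3]`. I trace the chain of reacting atoms: C5, C2, O8, C3, C7, C6. C2 carries the chlorophenyl ring and the oxygen O8. O8 is tied to the methylene C3. C3 is tied to C7, and C7 is doubly bonded to C6. On the other side, C2 is doubly bonded to C5.

Now the changes. C5-C6 forms. O8-C3 breaks. C2-O8 rises to a double bond. C3-C7 rises to a double bond. C5-C2 drops to a single bond. C7-C6 drops to a single bond. At the transition state the reacting atoms form a ring of six atoms, and the shape asked for is the boat.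

How did the forecast get from there to its guesses? The forecaster reasoned that a boat would lie above a chair where nothing in the molecule forces the boat. It thought that the transition state would carry some charge separation, with negative charge expected on the oxygen end and positive character expected on C2. The forecaster argued that the aryl ring on C2 should stabilise this and should bring the barrier down against the unsubstituted parent. It reasoned that the ortho chlorine would oppose that help, and that the ring would be twisted partly out of conjugation. From the same stabilisation the forecaster expected a somewhat stretched geometry for both partial bonds. It judged that both partial bonds would be intermediate in extent, so it expected a transition state lying central between the two sides.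

I commit to the geometry before any energy. I ask about the new carbon-carbon bond. The optimised saddle point has C5-C6 measuring 2.39 Å at the transition state, and the path ends with C5-C6 measuring 1.53 Å at the product end of the path. On that distance, the blind forecast of 2.30 Å for C5-C6 at the transition state was 0.09 Å too short, which counts as a hit.

Next the carbon-oxygen bond. It starts with O8-C3 measuring 1.42 Å at the reactant end of the path, and the saddle point shows O8-C3 measuring 1.92 Å at the transition state. The forecast of 1.98 Å for O8-C3 was 0.06 Å too long, which counts as a hit.

Lengths are one ruler. I want a second one. A word on conventions: charges are IAO charges and bond orders are Wiberg bond orders in the IAO basis, at B3LYP-D3(BJ)/def2-SVP. The computed structure carries a C5-C6 bond order of 0.30 at the transition state and an O8-C3 bond order of 0.44. Turned into progress, C5-C6 stands at 30% of its change in bond order, and O8-C3 stands at 53% of its change in bond order. The calculation also says that on average the two forming and breaking bonds stand at 41% of their change in bond order. Where on the path does that place the saddle point? The blind forecast that the transition state would be central holds: this is a central transition state.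

The four bonds that only change order come next. On the side of C2 I find a C2-O8 bond order of 1.34 at the transition state and a C5-C2 bond order of 1.48. On the allyl side I find a C3-C7 bond order of 1.38 and a C7-C6 bond order of 1.55. As for the course of the whole, along the path the bonds change in one stage.

Now the energies. The convention comes before them: energies are given in electronic energy at ωB97M-V/def2-TZVP//B3LYP-D3(BJ)/def2-SVP in the gas phase, unless something else is named, and a barrier is counted from the reactant at its lowest located minimum. From end to end the step comes with a -20.1 kcal/mol reaction energy in electronic energy between the separate, relaxed molecules of the two sides at ωB97M-V/def2-TZVP//B3LYP-D3(BJ)/def2-SVP in the gas phase. A continuum of acetonitrile is worth a look: going from the gas phase to the SMD (solvation model based on density) continuum model of acetonitrile at B3LYP-D3(BJ)/def2-SVP, in electronic energy, lowers the barrier, counted from the reactant at its lowest located minimum, by 1.2 kcal/mol. How high is the climb itself? Across the methods, the barrier in electronic energy above the reactant at its lowest located minimum in the gas phase, always with the saddle point and the minima on both sides as optimised at B3LYP-D3(BJ)/def2-SVP, comes to 28.3 kcal/mol at B3LYP-D3(BJ)/def2-SVP, 30.2 kcal/mol at PBE0-D3(BJ)/def2-TZVP, 33.0 kcal/mol at ωB97X-D/6-311+G(d,p), 35.1 kcal/mol at ωB97X-D/def2-SVP and 34.2 kcal/mol at ωB97M-V/def2-TZVP. Against that final value, the blind forecast of 32.0 kcal/mol for the barrier in electronic energy above the reactant at its lowest located minimum at ωB97M-V/def2-TZVP//B3LYP-D3(BJ)/def2-SVP in the gas phase was 2.2 kcal/mol too low.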